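`C[C@@:4]12CC[C@@H:2]([N:8]=[N:5]1)[N:3]=[N:9]2>>C[C:4]1=[N:5][N:8]=[CH:2]CC1.[N:3]#[N:9]`

`CS[C@H]1C[C@@:4]2(C)[N:5]=[N:8][C@@H:2]1[N:3]=[N:9]2>>CS[C@H]1C[C:4](C)=[N:5][N:8]=[CH:2]1.[N:3]#[N:9]`

The pair shown is made of two reactions of a single class: each time, from left to right as drawn, a retro-Diels-Alder loss of dinitrogen from the bridged adduct of an azine and an alkene or allene.

One group separates the two reactions: on the ring carbon bonded to C2, the hydrogen member carries a hydrogen where the methylthio member carries a methylthio group. The left-hand side of each reaction is a single bicyclic molecule. Its bridgehead carbons, C2 and C4, are linked by three bridges: a two-carbon bridge, a bridge through N8 and N5, and a bridge through N3 and N9. The right-hand side of each reaction is two molecules: a six-membered ring that holds C4, N5, N8 and C2, and dinitrogen, made of N3 and N9. In both members, C4-N9 and N3-C2 are lost. C4-N5 and C2-N8 each rise to a double bond, N8-N5 drops to a single bond, and N9-N3 rises to a triple bond. The methylthio group sits next to an atom whose bonds change, and it has the same place on both sides: its sulfur is bonded to the ring carbon next to C2, and one methylene carbon separates that ring carbon from C4.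

Which member has the lower, that is the more negative, reaction energy is said only for differences above 1.0 kcal/mol; the same structures, optimised at B3LYP-D3(BJ)/def2-SVP, are used for both kinds of energy, and the harmonic frequencies come from that level; a reaction energy is, for both members, the difference between the separate, relaxed molecules of the two sides, left-hand side subtracted from right-hand side; what is compared throughout is the reaction energy at B3LYP-D3(BJ)/def2-SVP in the gas phase; each free energy is that of ideal gases at 1 atm and 298.15 K; where one molecule becomes two, vibration is traded for the free motion of a further molecule, and the entropy so gained puts the reaction energy in free energy below the electronic one.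

Taken in electronic energy, the reaction energy is -32.3 kcal/mol in the hydrogen member's case and -34.3 kcal/mol in the methylthio member's: the methylthio member is lower in reaction energy by 2.0 kcal/mol.

In free energy the reaction energy of the hydrogen member is -47.5 kcal/mol and that of the methylthio member -49.4 kcal/mol, so that the methylthio member lies 1.9 kcal/mol lower.

The methylthio member's reaction energy less the hydrogen member's equals the energy of an exchange on paper, in which the methylthio member's reaction runs forwards and the hydrogen member's backwards.

On going from electronic energy to free energy the reaction energy of the hydrogen member shifts by -15.2 kcal/mol, the one of the methylthio member by -15.1 kcal/mol; the difference between the two changes by 0.1 kcal/mol, from -2.0 kcal/mol to -1.9 kcal/mol.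

The count for this class covers 416 pairs built from 385 reactions: the median shift of a reaction energy is 15.3 kcal/mol in size, the median change of a difference 0.2 kcal/mol; eight in ten differences change by 0.4 kcal/mol or less; for the 191 pairs that can be ranked in electronic energy, the ranking in free energy is the same in 174, reversed in none and too close to call in 17; the pairs counted for the class include this pair.

In the case of one more pair from this class, the difference in free energy can be put equal to the one in electronic energy, a rule that is off by 0.4 kcal/mol or less eight times out of ten; the lower member stays the lower in 174 of 191 pairs that can be ranked; a difference changes by 0.2 kcal/mol in the median, a reaction energy on its own shifts by 15.3 kcal/mol: at least twice as much; the 0.4 kcal/mol reflects how the differences scatter, not how accurate the harmonic treatment is.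

In this pair the difference changes by 0.1 kcal/mol, within the rule's 0.4 kcal/mol; the ranking is the same both times: the methylthio member lies lower in electronic energy and in free energy.

How often such an estimate holds was counted on some computed cases of the class; for further cases it may hold less often.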